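Which bonds are made and which are broken in the step `C[c:8]1[n:1][cH:11][cH:9][n:5][n:2]1.CC(C)C[CH:3]=[CH2:4]>>CC(C)C[C@@H:3]1[C@:8]2(C)[N:1]=[CH:11][C@@H:9]([N:5]=[N:2]2)[CH2:4]1`, and where does the calculation place this step within its class? The step drawn here, read from left to right, is a Diels-Alder reaction of an azine with an alkene.

Two bonds have to be made, C8-C3 and C9-C4, and none of the drawn bonds breaks outright. The azine is a six-membered ring of three carbons and three nitrogens: C8 lies between N1 and N2, N2 is bonded to N5, N5 to C9, C9 to C11, and C11 to N1. The alkene is a terminal one, with its double bond between C3 and C4. Of the reacting atoms, C8 carries a methyl group and C9 a hydrogen, while C3 carries an isobutyl group and a hydrogen, and C4 carries two hydrogens. The product is a bicyclic molecule with C8 and C9 as its bridgeheads, joined by three bridges of two atoms each: N1 and C11, N2 and N5, C3 and C4. Its C8 has four neighbours: the methyl carbon, N1, N2 and C3. Its C9 has C11, N5, C4 and a hydrogen. C3-C4 drops to a single bond. N2-N5 rises to a double bond, and N1-C11 rises to a double bond. C8-N1, C8-N2, N5-C9 and C11-C9 drop to single bonds.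

The two levels differ in how the energy is computed, not in the structures: the geometries are those of B3LYP-D3(BJ)/def2-SVP; each reaction energy is taken between the separate, relaxed molecules of the two sides; the energies are electronic, in the gas phase. At B3LYP-D3(BJ)/def2-SVP this step's reaction energy is -14.1 kcal/mol; at B3LYP-D3(BJ)/def2-TZVP it is -8.6 kcal/mol: a shift of +5.5 kcal/mol. Within the class, over 586 counted steps, the median shift is +6.0 kcal/mol, with eight of ten between +5.1 kcal/mol and +7.5 kcal/mol; among those counted, this step lies inside that span. Given a further step of the class, add 6.0 kcal/mol to the value at B3LYP-D3(BJ)/def2-SVP, and the result estimates that step's reaction energy at B3LYP-D3(BJ)/def2-TZVP, usually to within 1.5 kcal/mol, as far as that span reaches from the median; the margin tells how well the one level can stand in for the other in this class, not how accurate either is. This step by the rule: -14.1 kcal/mol plus 6.0 kcal/mol comes to -8.1 kcal/mol; at B3LYP-D3(BJ)/def2-TZVP the calculation gives -8.6 kcal/mol; the difference, 0.5 kcal/mol, is inside the margin.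

How often such an estimate holds was counted on some computed cases of the class; for further cases it may hold less often.

On the same geometries the more reliable ωB97M-V/def2-TZVP gives this step a reaction energy of -18.2 kcal/mol.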